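Look at the reactant `C=[CH:9]C[NH:2][C:1](N)=O` as drawn, and ask what sits on the reacting atoms. C9 is the inner carbon of a terminal vinyl group; it bears the hydrogen H9 and a methylene group. That methylene group is bonded to N2, a nitrogen with one hydrogen of its own. N2 is bonded in turn to C1, the carbonyl carbon, which also bears an amino group and the oxygen.

Now set the products beside it: `C=[C:9]1C[NH:2]1` and `N[CH:1]=O`. Which bonds change? There are four of them. C9-H9 breaks and N2-C1 breaks. C1-H9 forms and N2-C9 forms. The new bond N2-C9 closes a ring of three atoms, made of N2, C9 and the methylene carbon between them, and the double bond to the terminal carbon stays on C9, outside that ring. The carbonyl fragment leaves with the former H9 on C1. The four reacting atoms C1, N2, C9 and H9 form a ring of four at the transition state.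

What would you say from the structures alone? A forecaster who saw no number reasoned as follows. The forecaster thought that a hydrogen on a vinyl carbon would be given up reluctantly. It reasoned that the amino group and the oxygen would leave C1 unwilling to take a hydrogen. The forecaster argued that the small ring with its outside double bond would make the product side costly, and it expected a cramped, distorted saddle point with a very large barrier. On the geometry, the forecaster reasoned that bonds to hydrogen should change their order quickly over a short distance. It thought that cutting N2-C1 would draw H9 toward C1. The forecaster therefore expected C1-H9 to be the further developed of the two forming bonds, and it expected N2-C9 to be still long.

How long are the four bonds at the saddle point? The calculation gives 1.53 Å for C1-H9 and 1.49 Å for N2-C9 and 1.46 Å for C9-H9 and 1.59 Å for N2-C1 at the transition state. On the hydrogen's new bond: the forecast of 1.45 Å for C1-H9 is 0.08 Å shorter than the calculated value and counts as a hit. On the ring-closing bond: the forecast of 1.95 Å for N2-C9 is 0.46 Å longer than the calculated value.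

How far has each bond come? A word on the measures: the charges are IAO charges and the bond orders are of Wiberg's kind, in the IAO basis, at B3LYP-D3(BJ)/def2-SVP on the data set's geometries. For the two forming bonds, the bond order of C1-H9 at the transition state, 0.36, is smaller than that of N2-C9, 0.84. Expressed as shares, C1-H9 stands at 40% of its change in bond order at the transition state, and N2-C9 stands at 77% of its change in bond order. On these two bonds: the blind forecast that C1-H9 would be further along than N2-C9 at the transition state does not hold: at the transition state, C1-H9 is less advanced than N2-C9. For the two breaking bonds, C9-H9 stands at 57% of its change in bond order at the transition state, and N2-C1 stands at 39% of its change in bond order. Around the nitrogen, N2-C9 is further along than N2-C1 at the transition state. Does the hydrogen carry much charge while it sits between the two carbons? The calculation gives H9 with a charge of -0.04 e at the transition state, next to C1 with a charge of 0.42 e. And where does the saddle point stand between the two sides? Overall, on average the four forming and breaking bonds stand at 54% of their change in bond order, and the saddle point is central.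

Only now do you ask about energy. The convention comes before any value: what follows is electronic energy at B3LYP-D3/TZVP in the gas phase wherever nothing else is named, with each barrier counted from the reactant as the data set optimised it on its own. The RGD1 data set reports no path followed from this saddle point at a DFT level; it assigned the saddle point to this reaction with a trained classifier; the energies, at B3LYP-D3/TZVP, are the set's own, and the bond orders and charges are ours, at B3LYP-D3(BJ)/def2-SVP on the set's geometries. How high is the climb? The calculation gives a barrier in electronic energy at B3LYP-D3/TZVP in the gas phase (above the reactant as the data set optimised it on its own) that comes to 117.7 kcal/mol. On the height: the blind forecast of 80.0 kcal/mol for the barrier in electronic energy at B3LYP-D3/TZVP in the gas phase (above the reactant as the data set optimised it on its own) lies 37.7 kcal/mol under the calculated value. How do the two sides compare? The calculation gives a 52.8 kcal/mol reaction energy in electronic energy at B3LYP-D3/TZVP in the gas phase (between the molecules of the two sides, each as the data set optimised it on its own). For the way back, the calculation gives a reverse barrier of 64.9 kcal/mol in electronic energy at B3LYP-D3/TZVP in the gas phase (above the separate products, each as the data set optimised it on its own).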